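In `[H]/N=[C:4](\C)[O:6][N:9]=[C:7](C)C>>[H]/N=[C:4](\C)[N+:9]([O-:6])=[C:7](C)C`, a methyl group and a nitrogen bearing one hydrogen, double-bonded to it, sit on C4, and two methyl groups sit on C7. The bonds that change in this step: a carbon-nitrogen bond forms and a carbon-oxygen bond breaks; the members of its class, steps that start from one molecule, drawn from two public data sets and recomputed here, share this pattern. The sorting looks at the changing bonds and at which of them share an atom, at nothing beyond in the molecule; the members hold up to 10 non-hydrogen atoms. The starting molecule is an open chain with no ring. The stretch from O6 to C7, with its two methyl groups, is the oxime of acetone, and O6 is capped by the imidoyl carbon C4. O6 has two single bonds, one to C4 and one to N9, and N9 has a double bond to C7. Neither O6 nor N9 bears a formal charge as drawn. C4 and N9 are both bonded to O6, which puts them one atom apart in the chain. In the step, C4-N9 forms and C4-O6 breaks, and the imidoyl group passes from oxygen to nitrogen. The product is a nitrone, an open chain as well: C4 now bears N9, N9 has three neighbours and a formal positive charge, and O6, bonded to N9 alone, has a formal negative charge. Barriers from the minimum at the reactant end of the path, in electronic energy, in the gas phase, on geometries optimised at B3LYP-D3(BJ)/def2-SVP. The barrier of this step: 50.7 kcal/mol at B3LYP-D3(BJ)/def2-SVP; 51.9 kcal/mol at ωB97M-V/def2-TZVP; the move, +1.2 kcal/mol. Its class, 120 steps computed alike, has a median of -0.6 kcal/mol for that change, with eight of ten from -2.1 kcal/mol to +3.6 kcal/mol: this step lies inside that span. Here the allowance outweighs the class's median move, -0.6 kcal/mol; take the barrier at B3LYP-D3(BJ)/def2-SVP of a next step computed alike and add the median of its class; the barrier at ωB97M-V/def2-TZVP should lie within 4.2 kcal/mol of that: it held in eight of ten or more of these steps. Taken as it is, this step's barrier at B3LYP-D3(BJ)/def2-SVP misses the one at ωB97M-V/def2-TZVP by 1.2 kcal/mol; adding the median gives 50.1 kcal/mol and leaves 1.8 kcal/mol: within the allowance; on this step the median added makes the miss larger, not smaller. The 120 steps counted include this step.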